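Which groups sit on or next to the reacting atoms in `C/[CH:3]=[N+:2](/C)[O-:8].COC(=O)[C:9]#[N:5]>>COC(=O)[C:9]1=[N:5][C@H:3](C)[N:2](C)[O:8]1`?

The nitrone `C/[CH:3]=[N+:2](/C)[O-:8]` has a methyl group and a hydrogen on C3, and a double bond joins C3 to N2. N2 bears a methyl group of its own and a formal positive charge. A single bond leads from N2 to O8, which bears a formal negative charge and has no other substituent.

The nitrile `COC(=O)[C:9]#[N:5]` has a triple bond between C9 and N5. C9 carries the ester group, a methyl ester whose carbonyl carbon is bonded directly to C9. N5 is a terminal atom and has no substituent.

The step drawn here, read from left to right, is a 1,3-dipolar cycloaddition of a nitrone to a nitrile.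

Which bonds change between these atoms? Two bonds form. C3-N5 links the carbon of the nitrone to the nitrogen of the nitrile, and O8-C9 links the oxygen of the nitrone to the carbon of the nitrile. C3-N2 drops to a single bond. N5-C9 drops to a double bond. N2-O8 is drawn as a single bond on both sides of the arrow.

What shape do the reacting atoms take at the saddle point? C3, N2, O8, C9 and N5 form a ring of five atoms there.

What is new in the product? `COC(=O)[C:9]1=[N:5][C@H:3](C)[N:2](C)[O:8]1` holds a ring of five atoms, in the sequence O8, N2, C3, N5, C9. C3 now bears a hydrogen, its methyl group, N2 and N5, and it is drawn as a stereocentre. N2 and O8 carry no formal charge as drawn.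

B3LYP-D3(BJ)/def2-SVP, gas phase, for energies, geometries and harmonic frequencies alike; in this class two molecules meet at the saddle point, and both barriers count from the separated molecules.

The energy that vibrations keep at absolute zero, the zero-point energy, differs between starting point and saddle point: that difference is added.

This reaction's barrier: 5.9 kcal/mol in electronic energy, 7.5 kcal/mol with zero-point energy; the correction is +1.6 kcal/mol.

49 reactions counted for the class: a median correction of +1.5 kcal/mol, four in five between +1.1 kcal/mol and +1.7 kcal/mol.

Among these reactions a correction of +1.5 kcal/mol brought the electronic barrier to the one with zero-point energy, within a margin of 0.4 kcal/mol, in at least four cases in five.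

This reaction's own sum, 7.4 kcal/mol, misses the computed 7.5 kcal/mol by 0.1 kcal/mol: inside the margin.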